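I start with what is drawn: `FC(F)(F)/[C:5](=[CH:3]/[C:7](F)=[CH2:9])[CH3:6]>>FC(F)(F)[C:5](/[CH:3]=[C:7](/F)[CH3:9])=[CH2:6]`. C5 carries the trifluoromethyl group and the methyl carbon C6. C7 carries the fluorine and is joined to the methylene end C9. C3 sits between C5 and C7 and bears only a hydrogen. Neither C6 nor C9 bears a fluorine. I note that both substituents stand on inner carbons of the five-carbon chain.

Now the hydrogen. H6 sits on C6 on the left and on C9 on the right, so H6-C9 forms and H6-C6 breaks. The rest I read off the two drawings. C6-C5 rises to a double bond. C3-C7 rises to a double bond. C5-C3 drops to a single bond. C7-C9 drops to a single bond. I commit to that bookkeeping.

The step drawn here, read from left to right, is a [1,5]-sigmatropic hydrogen shift.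

What would one expect from these structures? The forecaster reasoned that the shift would run as one event in a single stage. It reasoned that the two bonds to H6 would change together. The forecaster thought H6 should sit midway between C6 and C9 at the transition state because the two carbons would be electronically alike. It assumed that neither substituent would disturb that balance much because neither would sit on C6 or C9. The forecaster expected the trifluoromethyl group to raise the barrier slightly and the fluorine to give some of that back. It concluded that the net barrier would be close to that of the same skeleton without these groups.

Now I walk the path. The setting, unless another is named: electronic energy, B3LYP-D3(BJ)/def2-SVP, the gas phase, with a barrier measured from the minimum at the reactant end of the path. By bond order is meant the Wiberg bond order in the IAO basis.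

I watch H6-C6 and H6-C9, and once 27% of the stretch of the path in which the bonds change lies behind, the electronic energy at B3LYP-D3(BJ)/def2-SVP in the gas phase has come to 24.5 kcal/mol above the minimum at the reactant end of the path; H6-C9 measures 1.77 Å (bond order 0.13), H6-C6 measures 1.14 Å (0.80).

Where does the transition state lie? The transition state comes at 49% of the stretch of the path in which the bonds change. The blind forecast that the transition state would be central holds: judged by how far the bond changes have come at the transition state, 51% on average (under 40% early, over 60% late), the transition state is central; the per cent of the stretch says where it lies on the way, which is another measure.

How high is the climb? Recomputing the energy on the same geometry brings a barrier that comes to 38.8 kcal/mol in electronic energy above the minimum at the reactant end of the path at ωB97M-V/def2-TZVP//B3LYP-D3(BJ)/def2-SVP in the gas phase. The path itself has a barrier that comes to 34.8 kcal/mol in electronic energy above the minimum at the reactant end of the path at B3LYP-D3(BJ)/def2-SVP in the gas phase. The blind forecast of 35.0 kcal/mol for the barrier in electronic energy above the minimum at the reactant end of the path at B3LYP-D3(BJ)/def2-SVP in the gas phase turned out 0.2 kcal/mol too high, which counts as a hit.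

Do the two bonds to H6 change one after the other, or as a pair? The blind forecast that the two bonds would change together along the path holds: along the path H6-C6 and H6-C9 change together. H6-C6 is half changed at 48% of the stretch of the path in which the bonds change, and H6-C9 is half changed at 50% of that stretch.

I check H6-C9 and H6-C6 again, and once 76% of the stretch of the path in which the bonds change lies behind, the electronic energy at B3LYP-D3(BJ)/def2-SVP in the gas phase has come to 23.3 kcal/mol above the minimum at the reactant end of the path; H6-C9 measures 1.13 Å (bond order 0.82), H6-C6 measures 1.83 Å (0.11).

The path goes on beyond the point at 76% of that stretch: the energy there is still 23.7 kcal/mol above the minimum at the product end of the path. The calculation finds a -0.4 kcal/mol reaction energy in electronic energy between the minima at the two ends of the path at B3LYP-D3(BJ)/def2-SVP in the gas phase.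

How many stages does the path have? The blind forecast that the path would run in one stage holds: the path has a single stage.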